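How far does the barrier of this step depend on the kind of calculation, and what do I allow for on a next step of the same class?

Let us read the structures before any energy, with the groups on the reacting atoms in view: `Br[C:9]#[N+:7][O-:3].FC(F)(F)[N:4]=[CH2:6]>>FC(F)(F)[N:4]1[C:9](Br)=[N:7][O:3][CH2:6]1`. The step drawn here, read from left to right, is a 1,3-dipolar cycloaddition of a nitrile oxide to an imine.

In the nitrile oxide, `[O-:3][N+:7]#[C:9]Br`, a bromine atom sits on C9, and C9 carries a triple bond to N7. N7 holds a formal positive charge and is joined to O3, which holds a formal negative charge and has no other neighbour. The chain of reacting atoms therefore runs from C9 through N7 to O3, with a carbon at one end and an oxygen at the other.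

In the imine, `[CH2:6]=[N:4]C(F)(F)F`, N4 bears a trifluoromethyl group and a double bond to C6, and C6 is a methylene end with two hydrogens.

Two bonds form in this step. C9-N4 joins the carbon end of the chain to the imine nitrogen, and O3-C6 joins the oxygen end to the methylene carbon. C9-N7 drops to a double bond, and N4-C6 drops to a single bond. O3-N7 is drawn as a single bond on both sides.

The product, `FC(F)(F)[N:4]1[CH2:6][O:3][N:7]=[C:9]1Br`, has a new ring of five atoms, N4, C9, N7, O3 and C6, and carries no formal charges. In it C9 bears the bromine and N4 the trifluoromethyl group, while C6 is now a methylene between N4 and O3.

The geometries come from B3LYP-D3(BJ)/def2-SVP; the barriers, electronic energies in the gas phase, count from the separated molecules. At B3LYP-D3(BJ)/def2-SVP this step's barrier is 5.3 kcal/mol, at ωB97M-V/def2-TZVP 8.5 kcal/mol: a move by +3.2 kcal/mol. The class's own record, 50 steps computed alike: a median move of +4.3 kcal/mol, eight of ten from +3.3 kcal/mol to +5.4 kcal/mol: this step lies under the lower end of that span. A next step of this class computed alike: its barrier at B3LYP-D3(BJ)/def2-SVP plus the class's median, give or take 1.1 kcal/mol, is what to expect at ωB97M-V/def2-TZVP: it held in eight of ten or more of these steps. For this step too the sum came within the allowance: 9.6 kcal/mol, 1.1 kcal/mol from its barrier at ωB97M-V/def2-TZVP; the allowance is the longer of the span's two sides, so a step beyond the span's nearer end can still lie within the allowance; with nothing added the two barriers lie 3.2 kcal/mol apart; this step is itself among the 50 steps counted.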